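In `CC(C)/[CH:9]=[S+:5]/[O-:7].CC(=O)[C:6](C)=[CH2:1]>>CC(=O)[C@:6]1(C)[C@@H:9](C(C)C)[S:5][O:7][CH2:1]1` two bonds have to be made, C9-C6 and O7-C1, and both of them join one molecule to the other. In the same step C9-S5 drops to a single bond and C6-C1 drops to a single bond. Nothing breaks in the drawing: C9 stays joined to S5, and C6 stays joined to C1. The formal plus on S5 and the formal minus on O7 are gone from the drawn product. That product contains a ring of five atoms: C1, C6, C9, S5 and O7. Three of these atoms come from the sulfur-containing molecule and two from the alkene. The reacting atoms form a ring of five atoms at the transition state of all four members as well.

The sulfur-containing molecule, `CC(C)/[CH:9]=[S+:5]/[O-:7]`, is the same in every member. It carries an isopropyl group on C9, and S5 stands between C9 and O7, with C9 and O7 as the two ends of the unit. The alkene supplies the double bond C6-C1. There C1 is a methylene end, while C6 bears a methyl group and the group that varies. C9 has to reach C6, and O7 has to reach C1. The varied group therefore stands directly on a reacting atom and stays there: in the drawn product C6 is a ring atom with four neighbours, namely C1, C9, the methyl group and the varied group.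

The four alkenes are `[CH2:1]=[C:6](C)C(C)=O` with the acetyl group, `[CH2:1]=[C:6](C)S(C)(=O)=O` with the methylsulfonyl group, `[CH2:1]=[C:6](C)C=O` with the formyl group and `[CH2:1]=[C:6](C)C(=O)C(F)(F)F` with the trifluoroacetyl group. The drawings sort them by the atom bound to C6. In the acetyl, formyl and trifluoroacetyl members that atom is a carbonyl carbon, and these three differ in what the carbonyl carbon carries: a methyl group, a hydrogen atom or a trifluoromethyl group. In the methylsulfonyl member that atom is a sulfur, which carries two oxygen atoms and a methyl group. Everything else in the reacting unit is drawn alike.

Several questions are open at this point. How high is the barrier for each member? Do the three members with a carbonyl carbon on C6 stand together, or does the methylsulfonyl member stand among them? And which other quantity changes from member to member along with the barrier: the reaction energy, a distance at the transition state, or a charge?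

Barriers are counted from the separated molecules; unless something else is named they are given in electronic energy, in the gas phase, at ωB97M-V/def2-TZVP//B3LYP-D3(BJ)/def2-SVP. Each member's transition state is the exo one; the endo paths are not compared here. In rising order of the barrier in electronic energy above the separated molecules at ωB97M-V/def2-TZVP//B3LYP-D3(BJ)/def2-SVP in the gas phase: the trifluoroacetyl member, 14.9 kcal/mol, and the methylsulfonyl member, 15.7 kcal/mol, about the same; the acetyl member, 17.3 kcal/mol, and the formyl member, 17.3 kcal/mol, about the same. The series spans a range of 2.4 kcal/mol between the lowest and the highest value of the barrier in electronic energy above the separated molecules at ωB97M-V/def2-TZVP//B3LYP-D3(BJ)/def2-SVP in the gas phase in the series.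

Reaction energies come next. All four drawn products contain the same ring, with the varied group still on C6. In rising order of the reaction energy in electronic energy between the separate, relaxed molecules of the two sides at ωB97M-V/def2-TZVP//B3LYP-D3(BJ)/def2-SVP in the gas phase: the methylsulfonyl member, -34.4 kcal/mol; the acetyl member, -31.2 kcal/mol, and the trifluoroacetyl member, -30.6 kcal/mol, about the same; the formyl member, -29.3 kcal/mol. Does the reaction energy go along with the barrier here?

Among the four members, in every pair that differs in both, the lower barrier in electronic energy above the separated molecules at ωB97M-V/def2-TZVP//B3LYP-D3(BJ)/def2-SVP in the gas phase goes with the lower reaction energy between the separate, relaxed molecules of the two sides; in one further pair the barrier differs though the reaction energy does not.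

Geometry and charge at the saddle point are the remaining quantities. The bond orders are of Wiberg's kind, in the IAO basis and the charges are IAO charges, at B3LYP-D3(BJ)/def2-SVP. As for the position of the saddle point on the path, the transition state is early in all four members. The distance C9-C6 belongs to the carbon that bears the varied group, and it is the one to look at now. In rising order of the length of C9-C6 at the transition state: the methylsulfonyl member, 2.37 Å, and the acetyl member, 2.39 Å, about the same; the formyl member, 2.45 Å; the trifluoroacetyl member, 2.59 Å. Does the C9-C6 distance go along with the barrier here?

Among the four members, in two of the three pairs that differ in both, the lower barrier in electronic energy above the separated molecules at ωB97M-V/def2-TZVP//B3LYP-D3(BJ)/def2-SVP in the gas phase goes with the longer C9-C6 distance at the transition state, in the other one with the shorter: the two do not go one way together; in one further pair the barrier differs though that distance does not.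

The other new bond closes between O7 and C1, at the methylene end of the alkene. For this pair of atoms the optimised structures have O7-C1 measuring 1.93 Å at the transition state of the acetyl member and O7-C1 measuring 1.91 Å at the transition state of the methylsulfonyl member. The remaining two structures have O7-C1 measuring 1.88 Å at the transition state of the formyl member and O7-C1 measuring 1.82 Å at the transition state of the trifluoroacetyl member. For the two new bonds of one member, at the transition state of the trifluoroacetyl member, O7-C1 is further along than C9-C6.

The remaining quantity is the charge on C6, the atom that carries the varied group. Where a carbonyl carbon is bound to C6, the calculation finds -0.08 e on C6 at the transition state of the acetyl member, -0.09 e on C6 at the transition state of the formyl member and -0.11 e on C6 at the transition state of the trifluoroacetyl member. Where a sulfur is bound to C6, it finds -0.30 e on C6 at the transition state of the methylsulfonyl member. Does the charge on C6 go along with the barrier here?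

Among the four members, in every pair that differs in both, the lower barrier in electronic energy above the separated molecules at ωB97M-V/def2-TZVP//B3LYP-D3(BJ)/def2-SVP in the gas phase goes with the more negative charge on C6 at the transition state; in one further pair the barrier differs though that charge does not.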